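A: The step as drawn: `CS[C:2](=[S:1])[O:6][C@@:4]1(C(=O)N(C)C)CC[CH2:8]1>>CS[C:2]([SH:1])=[O:6].CN(C)C(=O)[C:4]1=[CH:8]CC1`. The forecaster thought that S1 would pluck H8 from C8, while C4-O6 would cleave, through a cycle of six atoms.

B: What do we call that step?

A: The step drawn here, read from left to right, is a Chugaev elimination.

B: First, what can be read off the drawing?

A: C4 is a ring carbon of a four-membered ring, and it carries the dimethylamide group and O6. C8 is its neighbour in that ring and carries H8. C2 carries O6, S1 and the methylthio group. In the drawing H8-S1 forms, H8-C8 and C4-O6 break, O6-C2 gains double-bond character and C2-S1 drops to a single bond.

B: Which of those features went into the forecaster's barrier?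

A: C4 came up for discussion at the start. The forecaster reasoned that the alkyl groups on this tertiary carbon would stabilise positive character at C4. It reasoned that the adjacent amide carbonyl would resist that charge and would partly offset the advantage.

B: And the ring?

A: The new double bond lies inside the four-membered ring. That should cost energy at the transition state, and conjugation with the amide carbonyl should recover part of the cost. The forecaster expected the s-trans arrangement to add a little. The forecaster judged that these effects would balance at one figure for the barrier.

B: What shape of transition state did it picture?

A: The forecaster expected the hydrogen transfer to lag the carbon-oxygen cleavage. It pictured a stretched H8-C8 and an H8-S1 that would stay long. It reasoned that H8 would stand roughly midway between C8 and S1, with the reorganisation of the heavy atoms well developed. The forecaster concluded that the transition state would be central.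

B: Then to the calculation. How high is the pass?

A: The setting, unless another is named: electronic energy, ωB97M-V/def2-TZVP//B3LYP-D3(BJ)/def2-SVP, the gas phase, with a barrier measured from the reactant at its lowest located minimum. Keeping the structures of the saddle point and of the minima on both sides as B3LYP-D3(BJ)/def2-SVP gave them, the barrier in electronic energy above the reactant at its lowest located minimum in the gas phase is 30.7 kcal/mol at B3LYP-D3(BJ)/def2-SVP, 38.9 kcal/mol at M06-2X/6-311+G(d,p), 33.7 kcal/mol at ωB97X-D/6-311+G(d,p), 35.0 kcal/mol at ωB97X-D/def2-TZVP and 38.2 kcal/mol at ωB97M-V/def2-TZVP. The blind forecast of 37.0 kcal/mol for the barrier in electronic energy above the reactant at its lowest located minimum at ωB97M-V/def2-TZVP//B3LYP-D3(BJ)/def2-SVP in the gas phase came out 1.2 kcal/mol too low, which counts as a hit.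

B: Does the medium move it?

A: The barrier, counted from the reactant at its lowest located minimum, falls by 1.3 kcal/mol on the way from the gas phase into the SMD (solvation model based on density) continuum model of acetonitrile, at B3LYP-D3(BJ)/def2-SVP, in electronic energy. The barrier, counted from the reactant at its lowest located minimum, moves by 0.8 kcal/mol on the way from the gas phase into the SMD (solvation model based on density) continuum model of toluene, at B3LYP-D3(BJ)/def2-SVP, in electronic energy: the two values count as about the same.

B: And the two ends of the step, once the molecules have parted?

A: Between them the calculation places a reaction energy of 15.0 kcal/mol at ωB97M-V/def2-TZVP//B3LYP-D3(BJ)/def2-SVP in the gas phase, in electronic energy, between the separate, relaxed molecules of the two sides.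

B: Now the hydrogen. What happens on the carbon side?

A: The path begins with H8-C8 measuring 1.10 Å at the reactant end of the path and arrives at H8-C8 measuring 1.22 Å at the transition state. The forecast of 1.40 Å for H8-C8 came out 0.18 Å too long.

B: And on the sulfur side?

A: The new bond settles with H8-S1 measuring 1.35 Å at the product end of the path, and the optimised saddle structure has H8-S1 measuring 1.85 Å at the transition state. The forecast of 1.65 Å for H8-S1 came out 0.20 Å too short.

B: What about the bond to oxygen?

A: The computed path has C4-O6 measuring 1.45 Å at the reactant end of the path and then C4-O6 measuring 2.20 Å at the transition state.

B: How far has each bond come at that point?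

A: The charges are IAO charges and the bond orders are of Wiberg's kind, in the IAO basis, at B3LYP-D3(BJ)/def2-SVP. The three drawn bonds carry a bond order of 0.21 for C4-O6 at the transition state, a bond order of 0.62 for H8-C8 and a bond order of 0.29 for H8-S1. Around C2 the structure has a bond order of 1.55 for O6-C2 and a bond order of 1.27 for C2-S1. In the ring stands a bond order of 1.26 for C8-C4.

B: What does O6 carry?

A: O6 has -0.30 e on O6 at the reactant end of the path, and then -0.44 e on O6 at the transition state.

B: Can you put the progress of each bond as a percentage?

A: C4-O6 has covered 75% of the way to its product bond order. H8-C8 has covered 34% of the way to its product bond order. H8-S1 has covered 29% of the way to its product bond order. On average the three forming and breaking bonds stand at 46% of their change in bond order, with a synchronicity of 0.68 at the transition state.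

B: What kind of transition state is that?

A: The blind forecast that the transition state would be central holds: the saddle point is central.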